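In the diazo compound `CN(C)C(=O)[CH:2]=[N+:9]=[N-:7]` the carbon C2 carries one hydrogen and a dimethylamide group, attached through its carbonyl carbon, and next to C2 stands the nitrogen N9, followed by the terminal nitrogen N7. In the alkyne `C[C:1]#[C:6]Br` a methyl group sits on C1 and a bromine atom on C6. The reaction, with its reacting atoms labelled, is `CN(C)C(=O)[CH:2]=[N+:9]=[N-:7].C[C:1]#[C:6]Br>>CN(C)C(=O)[C@H:2]1[N:9]=[N:7][C:6](Br)=[C:1]1C`. The step drawn here, read from left to right, is a 1,3-dipolar cycloaddition of a diazo compound to an alkyne.

As drawn, C2 is doubly bonded to N9, and N9 is doubly bonded to N7. N9 bears a formal positive charge and N7 a formal negative charge, and the molecule as a whole is neutral. The amide nitrogen carries two methyl groups and stands one atom away from C2, beyond the carbonyl carbon. In the alkyne, C1 and C6 are joined by a triple bond; one end bears a carbon substituent and the other a halogen. Each end of the diazo chain meets one end of the alkyne: the carbon end C2 bonds to the methyl-bearing C1, and the nitrogen end N7 bonds to the bromine-bearing C6. Thus C2-C1 forms and N7-C6 forms, two new bonds in all. C2-N9 drops to a single bond, and C1-C6 drops to a double bond. N9-N7 is drawn as a double bond on both sides of the arrow. N9 receives no new partner. Nothing breaks away as drawn, and no atom leaves either molecule. The product holds a new five-membered ring without formal charges: C6 bears the bromine, C1 the methyl group, and C2, now a stereocentre, the hydrogen and the dimethylamide group.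

Counted from the separated molecules; in this class two molecules meet at the saddle point; all at B3LYP-D3(BJ)/def2-SVP, geometries and harmonic frequencies too, as ideal gases at 298.15 K and 1 atm each. From electronic to Gibbs free energy a barrier adds three changes: zero-point energy, thermal enthalpy, and entropy times minus the temperature. In electronic energy 17.2 kcal/mol, in free energy 29.7 kcal/mol: this reaction's correction comes to +12.5 kcal/mol. Two molecules become one unit at the saddle point, so free motion turns into vibration: the entropy term alone comes to +12.0 kcal/mol. In the 227 reactions counted for this class the median correction is +12.8 kcal/mol, four in five from +11.6 kcal/mol to +14.4 kcal/mol; here it lies inside that range. A margin of 1.6 kcal/mol around the electronic barrier plus 12.8 kcal/mol took in at least four in five of these reactions: keep it for a further reaction. Here: 17.2 kcal/mol plus 12.8 kcal/mol makes 30.0 kcal/mol, against 29.7 kcal/mol computed: 0.3 kcal/mol apart, inside the margin.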